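The forecaster pictured the step as one cyclic delivery of two hydrogen atoms to the ends of a four-atom chain. That chain can be read off the drawing of `[H]/[N:6]=[C:9](N)/[C:1](O)=[CH:5]\O`: N6 is doubly bonded to C9, C9 is singly bonded to C1, and C1 is doubly bonded to C5. C9 also carries an amino group, while C1 and C5 each carry a hydroxyl group. The other reagent is `[H][H]`. In the product `N[C:9]([NH2:6])=[C:1](O)[CH2:5]O` the bond Ha-Hb is broken, and two new bonds, N6-Ha and C5-Hb, are formed. The double bonds move along the chain as drawn. C9-N6 drops to a single bond, C5-C1 drops to a single bond, and C1-C9 rises to a double bond. The reacting atoms form a ring of six atoms at the transition state.

The forecaster reasoned that N6 would be a basic end of the chain, since it belongs to a unit flanked by an amino group. It expected this end to take up Ha readily, as something like a proton. The forecaster judged that C5 should be a poor taker of a hydride-like hydrogen, because it bears a hydroxyl group and sits on a double bond that it thought to be rich in electrons. From this the forecaster inferred that the new bond to nitrogen would be tighter at the saddle point than the new bond to carbon, and it guessed the two lengths on that footing. On the energy, the forecaster argued that the amino and hydroxyl groups should ease the charge separation in the ring. It also reasoned that the strong and nonpolar bond of the small reagent would keep the climb costly, and that C5 as a reluctant end would keep the barrier from becoming small. The forecaster expected the bond between the two hydrogens to be stretched but still partly intact at the top, and it guessed a central transition state.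

Now to the computed result, starting with names: partner A is `[H][H]`, which bears Ha and Hb, and partner B is `[H]/[N:6]=[C:9](N)/[C:1](O)=[CH:5]\O`, which bears C1, C5, N6 and C9. The geometry comes ahead of any energy. At the nitrogen end the optimised saddle point has an N6-Ha distance of 1.33 Å at the transition state. On that contact, the forecast of 1.25 Å for N6-Ha is 0.08 Å shorter than the calculated value and counts as a hit. At the carbon end the same structure shows a C5-Hb distance of 1.78 Å. The forecast of 1.55 Å for C5-Hb is 0.23 Å shorter than the calculated value. The bond being given up can be followed at two places on the path, with an Ha-Hb distance of 0.76 Å at the reactant end of the path and then an Ha-Hb distance of 1.01 Å at the transition state.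

How far has each bond come at the top of the climb? A convention is needed for that question: charges are IAO charges and bond orders are Wiberg bond orders in the IAO basis, at B3LYP-D3(BJ)/def2-SVP. For the two new bonds, N6-Ha has made 51% of its change in bond order at the transition state, and C5-Hb has made 30% of its change in bond order. For the hydrogen molecule itself, Ha-Hb has made 54% of its change in bond order. Over all of them, the three forming and breaking bonds have made 45% of their change in bond order on average. As for where the saddle point lies along the way, the blind forecast that the transition state would be central holds: the saddle point is central.

What remains is the height of the climb, and for that another convention applies: the level is ωB97M-V/def2-TZVP//B3LYP-D3(BJ)/def2-SVP in the gas phase and the energies are given in electronic energy, unless something else is named; a barrier is counted from the complex of the two partners. It helps to see what each reagent pays to reach its shape at the top, and here the 15.5 kcal/mol of electronic energy to distort partner A, the 40.2 kcal/mol of electronic energy to distort partner B and the electronic interaction energy of -8.7 kcal/mol between them add up to the barrier of 47.0 kcal/mol in electronic energy above the separated molecules at B3LYP-D3(BJ)/def2-SVP in the gas phase. The products lie at a -10.3 kcal/mol reaction energy in electronic energy between the minima at the two ends of the path at ωB97M-V/def2-TZVP//B3LYP-D3(BJ)/def2-SVP in the gas phase. For the climb itself the calculation arrives at a barrier of 49.5 kcal/mol in electronic energy above the complex of the two partners at ωB97M-V/def2-TZVP//B3LYP-D3(BJ)/def2-SVP in the gas phase. Against this figure, the blind forecast of 38.0 kcal/mol for the barrier in electronic energy above the complex of the two partners at ωB97M-V/def2-TZVP//B3LYP-D3(BJ)/def2-SVP in the gas phase lies 11.5 kcal/mol under the calculated value.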